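Start with what hangs on the reacting atoms in this step: `C/[N+:9]([CH2-:2])=[CH:10]/[C:5](C)=[O:3].c1cncc([C:8]#[CH:6])c1>>C[N:9]1[CH2:2][C:8](c2cccnc2)=[CH:6][C@H:10]1[C:5](C)=[O:3]`. As drawn, from left to right, this step is a 1,3-dipolar cycloaddition of an azomethine ylide to an alkyne. In the ylide `[CH2-:2]/[N+:9](C)=[CH:10]\[C:5](C)=[O:3]`, N9 carries a methyl group and the formal positive charge, and it is bonded to both carbon ends, C2 and C10. C2 is a methylene end with the formal negative charge. C10 carries one hydrogen and an acetyl group, whose carbonyl carbon is C5 and whose oxygen is O3. In the alkyne `[CH:6]#[C:8]c1cccnc1`, C6 carries a hydrogen and C8 carries a pyridine ring, attached through a ring carbon that is separated from the ring nitrogen by one carbon. C10, with its acetyl group, forms the new bond C10-C6 to the alkyne carbon that bears the hydrogen. C2 forms the new bond C2-C8 to the alkyne carbon that bears the pyridine ring. C6-C8, a triple bond in the alkyne, is a double bond in the product `C[C:5](=[O:3])[C@@H:10]1[CH:6]=[C:8](c2cccnc2)[CH2:2][N:9]1C`. The carbon-nitrogen double bond at C10 in the ylide is a single bond in the product, and the formal charges on N9 and C2 are gone. The product's five-membered ring runs N9, C2, C8, C6, C10 and back to N9. C10 is a stereocentre in the product, drawn as one configuration, with its hydrogen, its acetyl group, N9 and C6 around it. Barriers are heights above the separated molecules; the structures are the gas-phase ones throughout, and a solvent model is laid on them in single-point calculations; the barriers told here are electronic energies, all at B3LYP-D3(BJ)/def2-SVP. The barrier of this step is 2.3 kcal/mol in the gas phase, 4.9 kcal/mol in a conductor-like polarizable continuum model of acetonitrile; that makes a shift of +2.6 kcal/mol. In the class as counted, 142 steps, the barrier shifts by a median of +2.6 kcal/mol, in eight of ten steps by +1.8 kcal/mol to +3.2 kcal/mol; this step belongs to those counted and lies within that span. As for a further step of this class, add 2.6 kcal/mol to the value in the gas phase, and the result estimates that step's barrier in the conductor-like model of acetonitrile, in most cases within 0.8 kcal/mol, the farthest that the span runs from its median; the margin is on the shift alone, not on how true the continuum model is. For the step at hand, 2.3 kcal/mol plus 2.6 kcal/mol gives 4.9 kcal/mol, the very value computed in the conductor-like model of acetonitrile, to the tenth; the barrier in the gas phase, left as it is, lies 2.6 kcal/mol from the value computed in the conductor-like model of acetonitrile.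

How often such an estimate holds was counted on some computed cases of the class; for further cases it may hold less often.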